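I start with the drawing: `CC[C:8]#[N+:7][C-:1](C)[CH:6]=[C:3](C)[CH3:9]>>CC/[CH:8]=[N:7]/[C:1](C)=[CH:6]\[C:3](C)=[CH2:9]`. C8 carries an ethyl group and a triple bond to N7. N7 bears the formal positive charge and is joined to C1. C1 bears the formal negative charge and a methyl group, and it is joined to C6. C6 carries one hydrogen and a double bond to C3. C3 carries two methyl groups, and C9 is the carbon of one of them. H9 is one of the three hydrogens on C9. The reactant has no ring, and neither does the product.

The step drawn here, read from left to right, is a [1,6] shift of hydrogen from a methyl group, cis to the dipole on the far carbon of the vinyl group, to the nitrile carbon of a C-vinyl nitrile ylide, giving a 2-azatriene.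

Now I compare the two sides atom by atom. The chain runs C9, C3, C6, C1, N7, C8, which makes six atoms, and H9 stands on opposite ends of it in the two structures. So H9-C8 forms and H9-C9 breaks. H9 is the one atom that changes its partner. C9 is now a methylene end, and C9-C3 rises to a double bond. C3-C6 drops to a single bond. C6-C1 rises to a double bond. C8 keeps its ethyl group, gains a hydrogen and has a double bond to N7. Both formal charges are gone from the drawing of the product. The methyl group on C1 and the remaining methyl group on C3 stay where they were.

I fix my terms now. The setting, unless another is named: electronic energy, B3LYP-D3(BJ)/def2-SVP, the gas phase, with a barrier measured from the minimum at the reactant end of the path. Also, by bond order is meant the Wiberg bond order in the IAO basis.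

I watch H9 and its two carbons, C9 and C8. At 4% of the stretch of the path in which the bonds change, the electronic energy at B3LYP-D3(BJ)/def2-SVP in the gas phase is 4.3 kcal/mol above the minimum at the reactant end of the path, with H9-C8 at 2.09 Å (bond order 0.05), H9-C9 at 1.12 Å (0.89).

Where does the transition state lie? The transition state comes at 60% of the stretch of the path in which the bonds change.

How high does that saddle point stand? The calculation gives a 10.7 kcal/mol barrier at B3LYP-D3(BJ)/def2-SVP in the gas phase, in electronic energy, above the minimum at the reactant end of the path. Beside it stands a 14.1 kcal/mol barrier at ωB97M-V/def2-TZVP//B3LYP-D3(BJ)/def2-SVP in the gas phase, in electronic energy, above the minimum at the reactant end of the path.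

How far have the forming and breaking bonds gone at the transition state? At the transition state the two forming and breaking bonds stand, on average, at 44% of their change in bond order; under 40% counts as early and over 60% as late, so it is central; the per cent of the stretch measures something else, the place on the way. The path runs in one stage.

I turn back to H9-C8 and H9-C9. At 76% of the stretch of the path in which the bonds change, the electronic energy at B3LYP-D3(BJ)/def2-SVP in the gas phase is 3.4 kcal/mol above the minimum at the reactant end of the path, with H9-C8 at 1.15 Å (bond order 0.76), H9-C9 at 1.66 Å (0.16).

The path goes on beyond the point at 76% of that stretch: the energy there is still 22.3 kcal/mol above the minimum at the product end of the path. The whole step carries a -18.9 kcal/mol reaction energy at B3LYP-D3(BJ)/def2-SVP in the gas phase, in electronic energy, between the minima at the two ends of the path.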